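Notes to self, so that I can rebuild this case from the drawing alone. The forecaster saw the structures, the bonds that change, the level, the medium and the question. It saw no number of the calculation: no energy, no length, no bond order. The reaction as drawn is `O=C1CC[N+:4](=[CH2:1])[N-:5]1.O=C(C(F)(F)F)[CH:7]=[CH2:9]>>O=C1CC[N:4]2[CH2:1][CH2:9][C@H:7](C(=O)C(F)(F)F)[N:5]12`.

As drawn, from left to right, this step is a 1,3-dipolar cycloaddition of an azomethine imine to an alkene.

Partner A is `[CH2:1]=[N+:4]1CCC(=O)[N-:5]1`, which bears C1, N4 and N5, and partner B is `[CH2:9]=[CH:7]C(=O)C(F)(F)F`, which bears C7 and C9.

Reading the drawing: partner A is a five-membered ring with one carbonyl group and an exocyclic methylene. In that partner, C1 is the methylene carbon, double-bonded to N4, which bears the positive charge. N5 bears the negative charge and is joined to the ring carbonyl carbon. In partner B, C9 is the terminal methylene of the alkene and C7 carries the trifluoroacetyl group. Two bonds form, C1-C9 and N5-C7, while C1-N4 and C9-C7 each drop to a single bond. The product has two fused five-membered rings that share a nitrogen-nitrogen bond.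

Now the forecast. The forecaster reasoned that the filled orbital of partner A should be concentrated on N5 and C1. It expected the trifluoroacetyl group to make the alkene very electron-poor. The largest share of the empty orbital should then sit on C9, the site it judged most electrophilic. The forecaster thought that C7 would be a less electrophilic and more encumbered site for N5 to reach. From this it expected a short C1-C9 and a long N5-C7 at the transition state. The forecaster inferred its barrier above the complex from a highly activated alkene meeting a nucleophilic dipole. The forecaster concluded that the transition state should lie early on the way to product.

Over to the calculation. The transition state it locates is exo, with the trifluoroacetyl carbonyl group s-cis to the C9-C7 double bond, and the saddle point has a single imaginary frequency of 373i cm-1. Take the carbon-carbon contact: the optimised structure has a C1-C9 distance of 2.05 Å at the transition state. The forecast of 2.10 Å for C1-C9 turned out 0.05 Å too long, which counts as a hit. Then the contact at nitrogen, where the same structure shows an N5-C7 distance of 2.48 Å. The forecast of 2.60 Å for N5-C7 turned out 0.12 Å too long, which counts as a hit. For scale, the closed ring has a C1-C9 distance of 1.54 Å at the product end of the path and an N5-C7 distance of 1.44 Å.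

Lengths alone leave open how far the bonding has come, which needs a second measure. Bond orders are Wiberg bond orders in the IAO basis and charges are IAO charges, at B3LYP-D3(BJ)/def2-SVP. The two new bonds stand at a C1-C9 bond order of 0.46 at the transition state and an N5-C7 bond order of 0.19. On the two old double bonds the structure carries a C1-N4 bond order of 1.33 and a C9-C7 bond order of 1.47. Measured as progress, C1-C9 has made 46% of its change in bond order, and N5-C7 has made 19% of its change in bond order. The two forming bonds have made 32% of their change in bond order on average. The blind forecast that the transition state would be early holds: the saddle point is early.

What does the motion through the saddle look like? Of the stretching of the two forming bonds in the imaginary mode, C1-C9 makes up 93%. In the same structure, at the transition state, C1-C9 is further along than N5-C7, and the calculation assigns a synchronicity of 0.60 at the transition state. As for the sequence, along the path C1-C9 changes before N5-C7. On the overall form of the path, the path runs in two stages through a single transition state, with no minimum between them.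

Next, the electrons. Partner A has the HOMO of partner A at -6.2 eV at B3LYP-D3(BJ)/def2-SVP and the LUMO of partner A at -1.7 eV at B3LYP-D3(BJ)/def2-SVP. Partner B has the HOMO of partner B at -7.9 eV at B3LYP-D3(BJ)/def2-SVP and the LUMO of partner B at -2.7 eV at B3LYP-D3(BJ)/def2-SVP. Pairing these up, the gap from the HOMO of partner B to the LUMO of partner A at B3LYP-D3(BJ)/def2-SVP, 6.2 eV, is larger than the gap from the HOMO of partner A to the LUMO of partner B at B3LYP-D3(BJ)/def2-SVP, 3.6 eV. Across the saddle, partner A has given up 0.13 e of charge at the transition state, and partner B has taken up 0.13 e of charge at the transition state.

Energies remain, and one convention covers them. Unless the sentence names something else, read every energy as free energy (low modes after Grimme, 1 M) at M06-2X/def2-TZVP on geometries from B3LYP-D3(BJ)/def2-SVP in the gas phase and every barrier as measured from the complex of the two partners. What does it cost to bend the partners into shape? The electronic distortion energy of partner A at B3LYP-D3(BJ)/def2-SVP in the gas phase, 10.5 kcal/mol, is larger than that of partner B, 8.5 kcal/mol. Opposite that cost stands an electronic interaction energy of -22.1 kcal/mol between the two distorted partners at the transition state at B3LYP-D3(BJ)/def2-SVP in the gas phase. For the step as a whole, the calculation has a -23.9 kcal/mol reaction energy between the minima at the two ends of the path, in free energy (low modes after Grimme, 1 M) at M06-2X/def2-TZVP//B3LYP-D3(BJ)/def2-SVP in the gas phase. Last comes the height of the pass, where the calculation arrives at a barrier that comes to 15.8 kcal/mol above the complex of the two partners, in free energy (low modes after Grimme, 1 M) at M06-2X/def2-TZVP//B3LYP-D3(BJ)/def2-SVP in the gas phase. The blind forecast of 14.0 kcal/mol for the barrier in free energy (low modes after Grimme, 1 M) above the complex of the two partners at M06-2X/def2-TZVP//B3LYP-D3(BJ)/def2-SVP in the gas phase turned out 1.8 kcal/mol too low, which counts as a hit.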